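`COC(=O)C[C:2](=[CH2:3])[CH2:9][S@@:4](C)=[O:6]`

A methyl ester arm sits on the alkene carbon C2, and a methyl group and an oxygen sit on the sulfur S4, in `COC(=O)C[C:2](=[CH2:3])[CH2:9][S@@:4](C)=[O:6]>>COC(=O)C[C:2]([CH2:3][O:6][S:4]C)=[CH2:9]`. As drawn, from left to right, this step is a [2,3]-sigmatropic rearrangement of an allylic sulfoxide or selenoxide (the Mislow-Evans type). On the reactant side stands the sulfoxide: C2 is doubly bonded to the terminal methylene carbon C3 and singly bonded to the methylene carbon C9, which carries S4. A further methylene group links C2 to the carbonyl carbon of the ester. S4 is drawn as a stereocentre, bearing C9, O6 and its methyl group. On the product side stands an isomer, a methyl sulfenate ester: C3 is a methylene carbon joined to O6, O6 is joined to S4, and C9 is the terminal methylene carbon of the alkene. S4 is drawn there with two single bonds and with no stereocentre. The new bond on the product side is C3-O6, and the bond that is gone is C9-S4. C2-C9 rises to a double bond, while C3-C2 and S4-O6 each drop to a single bond. The reacting atoms C3, C2, C9, S4 and O6 form a ring of five atoms in the transition state. The energies are electronic, in the gas phase; both levels are run on one set of geometries, from B3LYP-D3(BJ)/def2-SVP; by reaction energy is meant the difference between the reactant and the product, each at its lowest located minimum. For this step the calculation gives a reaction energy of -8.7 kcal/mol at B3LYP-D3(BJ)/def2-SVP and of 4.4 kcal/mol at B3LYP-D3(BJ)/def2-TZVP; the shift is +13.1 kcal/mol; so the reaction energy changes sign with the level. Within the class, over 139 counted steps, the same change of level shifts the reaction energy by +11.6 kcal/mol in the median, by +6.5 kcal/mol to +13.0 kcal/mol in eight of ten; this step is among those counted and lies over that span. As to a further step of the class, add 11.6 kcal/mol to its reaction energy at B3LYP-D3(BJ)/def2-SVP to estimate the one at B3LYP-D3(BJ)/def2-TZVP; 5.1 kcal/mol is the margin (how far that span reaches from its median); such a margin covers the move from one level to the other and says nothing of the error left at the second. For this step the rule yields -8.7 kcal/mol plus 11.6 kcal/mol, that is 2.9 kcal/mol; the value computed at B3LYP-D3(BJ)/def2-TZVP is 4.4 kcal/mol; the two values lie 1.5 kcal/mol apart, inside the margin; a step beyond the span's end nearer the median can still lie inside the margin, which is the span's longer side.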